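As drawn in `C[C@H]1[C@H]([N+](=O)[O-])[C@@H:4]2[CH:2]=[CH:9][C@H:6]1[C:8](=O)[O:5]2>>O=[C:8]=[O:5].C[C@H]1[C@H]([N+](=O)[O-])[CH:4]=[CH:2][CH:9]=[CH:6]1`, C4 carries the ring oxygen O5 and stands next to the carbon bearing the nitro group, while C6 carries the carbonyl carbon C8 and stands next to the carbon bearing the methyl group. The nitro-bearing and methyl-bearing carbons are bonded to each other and form one link between C4 and C6. A second link runs through the alkene carbons: C4 is bonded to C2, C2 is doubly bonded to C9, and C9 is bonded to C6. The third link consists of C8 and O5 alone, with C8 also carrying a doubly bonded oxygen atom. Each of C4 and C6 bears one hydrogen atom. In the reaction, C6-C8 breaks and C4-O5 breaks, and the third link leaves as carbon dioxide, in which O5-C8 rises to a double bond. In the remaining ring, C2-C4 rises to a double bond, as does C6-C9, and C9-C2 drops to a single bond. C4 and C6 have lost their bonds to the departing atoms and are now alkene carbons of a new diene.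

Of this reaction's class 42 reactions are computed by us and summarised on a card (the numbers of one class's reactions, counted together); each is, as drawn, a retro-Diels-Alder loss of carbon dioxide from the bicyclic adduct of a 2-pyrone and an alkene; all of them start from the adduct of a 2-pyrone and an (E)-1,2-disubstituted alkene. The level is ωB97M-V/def2-TZVP//B3LYP-D3(BJ)/def2-SVP in the gas phase, the energies are electronic, and a barrier counts from the minimum at the reactant end of the path. From 35.5 kcal/mol to 39.2 kcal/mol run the middle eight tenths of the card's barriers; the median of all is 38.3 kcal/mol. As an estimate for a member left out, the median of the others has a mean absolute error of 1.2 kcal/mol; for 76% of the members it lies within two kcal/mol. Estimated from the other members alone, this reaction's barrier is 38.3 kcal/mol. For this reaction the calculation gives a barrier of 39.5 kcal/mol. Against the card's middle eight tenths this barrier lies over the span's upper end. The estimate came out 1.2 kcal/mol too low, a miss about as large as the card's mean error of 1.2 kcal/mol. At the saddle point, C6-C8: between 1.77 Å and 1.89 Å in eight of ten of the card's reactions, 1.79 Å by the card's estimate, 1.77 Å in the calculation; C4-O5: between 2.08 Å and 2.22 Å in eight of ten of the card's reactions, 2.18 Å by the card's estimate, 2.18 Å in the calculation.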